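What sits on the reacting atoms? In `C[C:4]#[N+:9][CH2-:6]` C4 carries a methyl group and is triply bonded to N9, which bears the positive charge, while C6 is a bare methylene end with the negative charge. In `C[C:1](CC#N)=[CH2:2]` C2 is a methylene end, and C1 carries a methyl group and a cyanomethyl group, whose cyano group stands one saturated carbon away from the double bond.

Which bonds must change? The step is drawn as `C[C:4]#[N+:9][CH2-:6].C[C:1](CC#N)=[CH2:2]>>C[C:4]1=[N:9][CH2:6][C@@:1](C)(CC#N)[CH2:2]1`. C4-C2 forms, C6-C1 forms, C4-N9 drops to a double bond, and C2-C1 drops to a single bond. The product `CC1=NC[C@@](C)(CC#N)C1` is a five-membered ring holding a carbon-nitrogen double bond.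

The step drawn here, read from left to right, is a 1,3-dipolar cycloaddition of a nitrile ylide to an alkene.

What can be judged from the structures alone? The forecaster reasoned that the nitrile ylide would lie high in energy. It reasoned that the charge separation would be relieved in the product, and that two new single bonds would outweigh what the alkene gives up. The forecaster expected the new quaternary centre at C1 to trim the energy released. The forecaster judged the alkene essentially unactivated. It reasoned that a small energy gap between the dipole and even such an alkene would keep the barrier low.

How high is the barrier in the calculation? Unless something else is named, an energy here is an electronic energy at ωB97M-V/def2-TZVP on geometries from B3LYP-D3(BJ)/def2-SVP in the gas phase and a barrier is counted from the separated molecules. The calculation finds a 6.4 kcal/mol barrier in electronic energy above the separated molecules at ωB97M-V/def2-TZVP//B3LYP-D3(BJ)/def2-SVP in the gas phase. The blind forecast of 10.0 kcal/mol for the barrier in electronic energy above the separated molecules at ωB97M-V/def2-TZVP//B3LYP-D3(BJ)/def2-SVP in the gas phase came out 3.6 kcal/mol too high.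

What happens when the bare electronic energy gives way to other kinds of energy? Next comes a 7.4 kcal/mol barrier in electronic energy with zero-point energy above the separated molecules at ωB97M-V/def2-TZVP//B3LYP-D3(BJ)/def2-SVP in the gas phase. The enthalpy of activation is the difference in enthalpy between the saddle point and the starting molecules, which adds vibrational and thermal terms to the electronic energy. For this step that quantity is a 6.9 kcal/mol barrier in enthalpy above the separated molecules at ωB97M-V/def2-TZVP//B3LYP-D3(BJ)/def2-SVP in the gas phase. The saddle point then shows a 19.5 kcal/mol barrier in free energy (harmonic, 1 atm) above the separated molecules at ωB97M-V/def2-TZVP//B3LYP-D3(BJ)/def2-SVP in the gas phase. The treatment of the low modes gives a 20.1 kcal/mol barrier in free energy (low modes after Grimme, 1 atm) above the separated molecules at ωB97M-V/def2-TZVP//B3LYP-D3(BJ)/def2-SVP in the gas phase. Changing the standard state yields a 17.6 kcal/mol barrier in free energy (harmonic, 1 M) above the separated molecules at ωB97M-V/def2-TZVP//B3LYP-D3(BJ)/def2-SVP in the gas phase and an 18.2 kcal/mol barrier in free energy (low modes after Grimme, 1 M) above the separated molecules at ωB97M-V/def2-TZVP//B3LYP-D3(BJ)/def2-SVP in the gas phase.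

What do other levels make of the same geometries? Keeping the structures of the saddle point and of the minima on both sides as B3LYP-D3(BJ)/def2-SVP gave them, the barrier in electronic energy above the separated molecules in the gas phase is 3.2 kcal/mol at B3LYP-D3(BJ)/def2-SVP, 9.9 kcal/mol at B3LYP/6-31G(d), 2.3 kcal/mol at PBE0-D3(BJ)/def2-SVP and 6.4 kcal/mol at ωB97M-V/def2-TZVP. The same barriers can also be read as shifts. With B3LYP-D3(BJ)/def2-SVP as the reference, B3LYP/6-31G(d)//B3LYP-D3(BJ)/def2-SVP gives a barrier, counted from the separated molecules, that is 6.7 kcal/mol higher, in electronic energy in the gas phase. With B3LYP-D3(BJ)/def2-SVP as the reference, PBE0-D3(BJ)/def2-SVP//B3LYP-D3(BJ)/def2-SVP moves the barrier, counted from the separated molecules, by no more than 0.9 kcal/mol, in electronic energy in the gas phase: the two values count as about the same.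

Where does the step lead? The step comes to a reaction energy of -78.8 kcal/mol in electronic energy between the separate, relaxed molecules of the two sides at ωB97M-V/def2-TZVP//B3LYP-D3(BJ)/def2-SVP in the gas phase. The blind forecast of -55.0 kcal/mol for the reaction energy in electronic energy between the separate, relaxed molecules of the two sides at ωB97M-V/def2-TZVP//B3LYP-D3(BJ)/def2-SVP in the gas phase came out 23.8 kcal/mol too high. The path closes on a reaction energy of -73.6 kcal/mol in electronic energy between the minima at the two ends of the path at ωB97M-V/def2-TZVP//B3LYP-D3(BJ)/def2-SVP in the gas phase. The same path shows a reaction energy of -65.0 kcal/mol in electronic energy between the minima at the two ends of the path at B3LYP-D3(BJ)/def2-SVP in the gas phase.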